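Which bonds have to be made and broken in `O=[C:4]1[CH:1]=[C:8](C(F)(F)F)[C@@H:5]1Cl>>O=[C:4]=[CH:1]/[C:8](C(F)(F)F)=[CH:5]\Cl`? The answer starts at C4-C5: that bond breaks, and no bond forms between atoms that were apart.

The step drawn here, read from left to right, is an electrocyclic ring opening of a cyclobutenone to a vinylketene.

Read the left side with me. What is the reactant? It is a four-membered ring that holds a ketone and one carbon-carbon double bond. Walk around the ring and you meet C4, C1, C8 and C5, and then you are back at C4. C4 is the carbonyl carbon, with its oxygen doubly bonded. C1 bears one hydrogen and is doubly bonded to C8. C8 carries the trifluoromethyl group. C5 carries one hydrogen and one chlorine atom, and it is the one stereocentre of the molecule, drawn with a defined configuration. The bond that breaks therefore joins the carbonyl carbon to the carbon that bears the chlorine.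

What happens to the other ring bonds? C4-C1 rises to a double bond. C8-C5 rises to a double bond. C1-C8 drops to a single bond. Count them off and you see that every one of the four ring bonds changes. The carbon-oxygen double bond is drawn the same on both sides, and the trifluoromethyl group and the chlorine stay on the atoms that carried them.

What do you have on the right? An open chain with two new double bonds and no ring. C4 now bears two double bonds, one to the oxygen and one to C1, and that is the ketene unit. C5 now bears its hydrogen and chlorine on a double bond to C8, its stereocentre is gone, and the drawing gives that double bond a defined geometry.

Both barriers count from the reactant at its lowest located minimum, at B3LYP-D3(BJ)/def2-SVP, with geometries and harmonic frequencies of that level, as an ideal gas at 298.15 K and 1 atm; in this class one molecule passes through the saddle point. From electronic to Gibbs free energy a barrier adds three changes: zero-point energy, thermal enthalpy, and entropy times minus the temperature. A correction of -1.9 kcal/mol leads from 31.4 kcal/mol in electronic energy to 29.5 kcal/mol in free energy. One molecule keeps its translation and nearly all its rotation: the entropy term alone comes to -0.2 kcal/mol. Four in five of 606 counted reactions of the class show a correction from -2.4 kcal/mol to -1.3 kcal/mol, median -1.8 kcal/mol; here it lies inside that range. What to try on a further reaction of the class: take off 1.8 kcal/mol, allow a margin of 0.6 kcal/mol; at least four cases in five stayed inside that. For this reaction the median correction gives 29.6 kcal/mol, the computed barrier 29.5 kcal/mol: a gap of 0.1 kcal/mol, inside the margin.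

How often such an estimate holds was counted on some computed cases of the class; for further cases it may hold less often.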